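Before any number, look at what the drawing can vouch for. The shared partner `[CH2:2]=[N+:8](C)[N-:6]C(C)=O` has a methylene end, C2, and a nitrogen, N6, that bears an acetyl group, with N8 and its methyl group between them. It meets a terminal alkyne, either `C#CB(OC)OC` or `C#Cc1ccc(F)cc1`. For the first of these, the reaction as drawn is `CC(=O)[N-:6][N+:8](C)=[CH2:2].COB(OC)[C:1]#[CH:7]>>COB(OC)[C:1]1=[CH:7][CH2:2][N:8](C)[N:6]1C(C)=O`. Two bonds form, C2-C7 and N6-C1, so a ring closes, C1-C7 goes from a triple to a double bond, and C2-N8 drops to a single bond. C7 carries only hydrogen in both members. The one change is the group on C1, dimethoxyboryl or 4-fluorophenyl, and C1 is an atom that gains a bond.

What might that change do? From the structures alone, the reaction should be governed by how low the alkyne's empty orbital lies and how well its group accepts charge at C1. The forecaster reasoned that the empty p orbital on boron would lower that orbital and take up charge at C1. The forecaster judged the 4-fluorophenyl ring a far weaker acceptor with a fluorine too distant to change much. The forecaster expected the dimethoxyboryl member to have the lower barrier and guessed a size for that gap.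

Unless something else is named, an energy here is an electronic energy at ωB97M-V/def2-TZVP on geometries from B3LYP-D3(BJ)/def2-SVP in the gas phase and a barrier is counted from the separated molecules. On the direction of the effect, the blind forecast that the dimethoxyboryl member would have the lower barrier holds: the barrier in electronic energy above the separated molecules at ωB97M-V/def2-TZVP//B3LYP-D3(BJ)/def2-SVP in the gas phase for the 4-fluorophenyl member, 12.4 kcal/mol, is higher than that for the dimethoxyboryl member, 9.5 kcal/mol. The blind forecast of 4.0 kcal/mol for the gap by which the dimethoxyboryl member would lie below the other, both barriers taken in electronic energy above the separated molecules at ωB97M-V/def2-TZVP//B3LYP-D3(BJ)/def2-SVP in the gas phase, came out 1.1 kcal/mol too large, which counts as a hit. Put as a single difference, the barrier in electronic energy above the separated molecules at ωB97M-V/def2-TZVP//B3LYP-D3(BJ)/def2-SVP in the gas phase of the dimethoxyboryl member lies 2.9 kcal/mol below that of the 4-fluorophenyl member.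

A barrier alone says nothing about the saddle point itself, and to ask about that a yardstick is needed: the bond orders are of Wiberg's kind, in the IAO basis, at B3LYP-D3(BJ)/def2-SVP. Where on the path do the two saddle points stand? In the calculation, the transition state is early in both members.

The group sits on C1. The next bond to ask about is N6-C1, and for it the two members are about the same in the mean share of their change in bond order that the two forming bonds have made and the share of its change in bond order that N6-C1 has made, all at the transition state. What of the other new bond, C2-C7, which forms at the neighbouring carbon? Here the share of its change in bond order that C2-C7 has made at the transition state of the 4-fluorophenyl member, 34%, is smaller than that at the transition state of the dimethoxyboryl member, 41%.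

Which bond is further along within each member? For the aryl alkyne, C2-C7 is further along than N6-C1 at the transition state of the 4-fluorophenyl member. Turning to the boryl alkyne, at the transition state of the dimethoxyboryl member, N6-C1 is less advanced than C2-C7.

How evenly do the two bonds change? The computed figures are these two: the synchronicity at the transition state of the 4-fluorophenyl member, 0.61, is larger than that at the transition state of the dimethoxyboryl member, 0.54.

And where does the step end? The reaction energy in electronic energy between the separate, relaxed molecules of the two sides at ωB97M-V/def2-TZVP//B3LYP-D3(BJ)/def2-SVP in the gas phase for the dimethoxyboryl member, -60.7 kcal/mol, is higher than that for the 4-fluorophenyl member, -61.9 kcal/mol.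

How far does the gap between the barriers hang on the level of theory? The barrier in electronic energy above the separated molecules at B3LYP-D3(BJ)/def2-SVP in the gas phase for the 4-fluorophenyl member, 5.9 kcal/mol, is higher than that for the dimethoxyboryl member, 2.1 kcal/mol.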